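In `[H]/N=[C:3](\N)[O:2]O.C[CH:4]=[CH2:5]>>[H]/N=[C:3](\N)[C@@H:4](C)[CH2:5][O:2]O`, C4-C3 and C5-O2 are the bonds to be made and C3-O2 is the bond to be broken. In this step a carbon-carbon bond forms, a carbon-oxygen bond forms, a carbon-oxygen bond breaks and a carbon-carbon double bond becomes a single bond; the steps of its class, steps that start from two molecules, taken from a public data set and computed anew, all share this pattern of bonds between the same elements. The class takes in which changing bonds share an atom and leaves out all else in a structure; in size the members go up to 10 non-hydrogen atoms. The molecule `[H]/N=[C:3](\N)[O:2]O` is built on one carbon, C3, which carries no hydrogen and bears three heteroatoms: an imine nitrogen, doubly bonded to C3 and carrying one hydrogen; the nitrogen of an amino group; and O2. O2 is the inner oxygen of a hydroperoxy group, joined by an oxygen-oxygen bond to an outer oxygen that carries a hydrogen. The partner `[CH2:5]=[CH:4]C` is propene, with its double bond between C4 and C5. C4 carries a methyl group and one hydrogen, and C5 is the methylene end of the molecule. Both molecules are drawn neutral, and the product holds all their atoms in one molecule. At the saddle point the reacting atoms C3, C4, C5 and O2 form a ring of four atoms. The double bond C4-C5 drops to a single bond. In the product `[H]/N=[C:3](\N)[C@@H:4](C)[CH2:5][O:2]O`, C3 bears C4 in place of O2, C4 bears C3, C5, the methyl group and one hydrogen and is a stereocentre as drawn, and C5 bears O2 and two hydrogens. Gas phase, electronic energies, barriers from the separated molecules; the geometries come from B3LYP-D3(BJ)/def2-SVP. This step's barrier is 62.7 kcal/mol at B3LYP/def2-SVP and 56.4 kcal/mol at B3LYP-D3(BJ)/def2-SVP: it moves by -6.3 kcal/mol. The 179 steps of its class computed alike show -6.4 kcal/mol in the median for that change, eight of ten between -8.1 kcal/mol and -5.2 kcal/mol: this step lies inside that span. Take the barrier at B3LYP/def2-SVP of a next step computed alike and add the median of its class; the barrier at B3LYP-D3(BJ)/def2-SVP should lie within 1.7 kcal/mol of that: the sum lay that near in eight of ten or more of the steps counted. Left as it stands, this step's 62.7 kcal/mol at B3LYP/def2-SVP lies 6.3 kcal/mol from its barrier at B3LYP-D3(BJ)/def2-SVP; with the median added the sum reads 56.3 kcal/mol and misses by 0.1 kcal/mol: within the allowance. This step belongs to the 179 steps counted.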